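Which bonds have to be made and broken in `[CH3:5][OH:7].C/[N:9]=[CH:4]/CC(F)(F)F>>[CH2:5]=[O:7].C[NH:9][CH2:4]CC(F)(F)F`, and what barrier does this step have?

The step drawn here, read from left to right, is an uncatalysed transfer of two hydrogens from an alcohol to an imine.

Let us take the bonds one list at a time. Two bonds must form: H5-C4 and H7-N9. Two bonds must break: H5-C5 and O7-H7. Two others change their order: C5-O7 rises to a double bond, and C4-N9 drops to a single bond.

Now look at what carries those bonds. The alcohol is methanol. C5 bears three hydrogens, H5 among them, and is joined to O7, which bears H7. The two hydrogens that leave methanol therefore sit on neighbouring atoms, C5 and O7. The two atoms that receive them, C4 and N9, are neighbours as well, joined by the double bond of the imine.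

N9 bears a methyl group. C4 bears one hydrogen and a methylene group, and that methylene group ends in a trifluoromethyl group. As drawn, the methyl group and the methylene group stand on opposite sides of the double bond. Neither reactant contains a ring, and neither carries a formal charge. The methyl group, the methylene group and the trifluoromethyl group keep all their bonds as drawn, and so do the other two hydrogens on C5.

Two molecules go in and two come out. One is formaldehyde, in which C5 now bears two hydrogens. The other is a secondary amine, in which N9 now bears the former H7 and C4 now bears the former H5 beside its original hydrogen.

B3LYP-D3(BJ)/def2-SVP, gas phase, for energies, geometries and harmonic frequencies alike; in this class two molecules meet at the saddle point, and both barriers count from the separated molecules.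

Added here is the change in zero-point energy, the energy that a molecule's vibrations keep even at absolute zero.

19.7 kcal/mol in electronic energy, 18.3 kcal/mol with zero-point energy: a correction of -1.4 kcal/mol.

In the 76 reactions counted for this class the median correction is -1.3 kcal/mol, four in five from -2.0 kcal/mol to -0.7 kcal/mol.

For a further reaction of the class: its electronic barrier less 1.3 kcal/mol, margin 0.7 kcal/mol: enough in at least four of five counted reactions.

19.7 kcal/mol less 1.3 kcal/mol leaves 18.4 kcal/mol; computed: 18.3 kcal/mol; the gap, 0.1 kcal/mol, lies inside the margin. B3LYP-D3(BJ)/def2-SVP puts this step's electronic barrier too low: on the same geometries ωB97M-V/def2-TZVP gives 30.9 kcal/mol.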